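The forecaster saw the structures and the list of bonds that change. It saw no number of the calculation, neither an energy nor a distance.

The step as drawn is `CC[N:7](/[CH:5]=[N:6]/c1cccc(F)c1)[C:4](C)=O>>CC/[N:7]=[CH:5]/[N:6](c1cccc(F)c1)[C:4](C)=O`. As drawn, from left to right, this step is a 1,3-shift of an acyl group between the two nitrogens of an amidine.

What can be read off these structures? In the reactant, N7 carries the ethyl group and the acetyl group, whose carbonyl carbon is C4. C5 bears one hydrogen and joins N7 to N6, and a double bond links C5 to N6. N6 carries the ring with its fluorine. In the product the ethyl group stays on N7, the acetyl group stands on N6, and the double bond links N7 to C5. C4-N6 forms and C4-N7 breaks. N7-C5 rises to a double bond and C5-N6 drops to a single bond.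

What might the transition state look like, judged from these drawings alone? The forecaster pictured C4 bonded partially to both nitrogens at once. The forecaster reasoned that the carbonyl oxygen would make C4 a good electrophile, ready to accept the lone pair of N6 while the bond to N7 was loosening.

How would the two partial bonds compare? The forecaster argued that the fluorinated ring would make N6 a weaker donor than N7. The forming bond should therefore lag behind the breaking one, and C4-N6 should be longer than C4-N7 at the transition state.

How high would the climb be, and where on the path would its top lie? The forecaster expected a barrier in the region of concerted acyl migrations between heteroatoms, because the nitrogen lone pair and the carbonyl would assist. The forecaster judged the two amidine isomers nearly equivalent. The transition state should then sit roughly midway between them, with C4 a little closer to N7 than to N6.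

The height of the climb comes first. Here the level is ωB97M-V/def2-TZVP//B3LYP-D3(BJ)/def2-SVP in the gas phase, energies are told in electronic energy and a barrier is measured from the reactant at its lowest located minimum, save where something else is named. The calculation gives a 40.7 kcal/mol barrier at ωB97M-V/def2-TZVP//B3LYP-D3(BJ)/def2-SVP in the gas phase, in electronic energy, above the reactant at its lowest located minimum. The blind forecast of 29.0 kcal/mol for the barrier in electronic energy above the reactant at its lowest located minimum at ωB97M-V/def2-TZVP//B3LYP-D3(BJ)/def2-SVP in the gas phase was 11.7 kcal/mol too low. The step as a whole comes with a reaction energy of 5.1 kcal/mol at ωB97M-V/def2-TZVP//B3LYP-D3(BJ)/def2-SVP in the gas phase, in electronic energy, between the reactant and the product, each at its lowest located minimum. At this level the amidine isomers lie further apart in energy than the forecaster judged.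

Where does C4 stand between the two nitrogens at the top of the climb? The bond to N7 opens the path with a C4-N7 distance of 1.41 Å at the reactant end of the path, and the optimised saddle point has a C4-N7 distance of 1.80 Å at the transition state. The forecast of 1.85 Å for C4-N7 was 0.05 Å too long, which counts as a hit. The bond to N6 ends the path with a C4-N6 distance of 1.42 Å at the product end of the path, and the saddle point has a C4-N6 distance of 1.76 Å at the transition state. The forecast of 2.00 Å for C4-N6 was 0.24 Å too long. C4-N6 at the transition state, 1.76 Å, is shorter than C4-N7, 1.80 Å.

How much of each bond is present at that point? Charges are IAO charges and bond orders are Wiberg bond orders in the IAO basis, at B3LYP-D3(BJ)/def2-SVP. The two bonds at C4 show a bond order of 0.55 for C4-N6 at the transition state and a bond order of 0.51 for C4-N7. The amidine unit shows a bond order of 1.53 for N7-C5 and a bond order of 1.37 for C5-N6.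

What motion carries the molecule across the saddle point? The computed structure has a single imaginary frequency of 311i cm-1. Of the stretching of the two forming and breaking bonds in the imaginary mode, C4-N7 makes up 61%.

How far have the two bonds at C4 come? C4-N6 stands at 51% of its change in bond order at the transition state, and C4-N7 stands at 54% of its change in bond order. On average the two forming and breaking bonds stand at 52% of their change in bond order. C4-N7 and C4-N6 are about equally far along at the transition state.

Now the place of the saddle point on the path. The blind forecast that the transition state would be central holds: the saddle point is central.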